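What is the barrier of this step, and which of the numbers beside it am I to quote?

Take the step as drawn: `c1(nc(C)nc(/N=C(/c2[c:7](c(C)ccc2)[O-:8])C)n1)OC.C[CH2:9][Br:1]>>n1c(nc(C)nc1OC)/N=C(/c1cccc(C)[c:7]1[O:8][CH2:9]C)C.[Br-:1]`. Look first at the reacting atoms. O8 bears the negative charge and sits on the ring carbon C7. One neighbour of C7 in that ring carries a methyl group, and the other carries the imine carbon. The imine nitrogen leads on to a second six-membered ring, of alternating carbon and nitrogen atoms, with a methoxy group and a methyl group on it. In the other reactant, C9 is a methylene carbon that bears a methyl group and Br1.

The step is an SN2 attack on an alkyl halide by an aryloxide.

Between the two sides, O8-C9 forms and C9-Br1 breaks. In the product, O8 carries an ethyl group and the bromine stands apart as bromide.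

Three questions are open. How high is the saddle point? Does that height change with the kind of energy? Does it change with the zero of the count?

For what comes, the measure is gas-phase electronic energy, from the separate molecules, save where noted. OrbMol v2 (a neural network potential) supplied both energies and geometries.

The step has a barrier of 7.7 kcal/mol above the isolated molecules, in electronic energy. The barrier is that of a single initial conformer.

Now the kind of energy. Treating low modes after Grimme means placing each vibration's entropy between that of a harmonic oscillator and that of a free rotor, nearer the rotor the softer the vibration, while zero-point energy and enthalpy stay harmonic. The barrier from the separated molecules goes up by 12.7 kcal/mol as free energy (Grimme's treatment of low modes, 1 atm and 298 K) is used instead of electronic energy. The step then stands at a barrier of 20.4 kcal/mol above the separated molecules, in free energy.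

And the zero? Two partners offer two choices: the molecules apart, or the pair they form. Counting from the complex of both partners instead of the separate molecules puts 9.6 kcal/mol on the electronic barrier. The saddle point has a barrier of 17.3 kcal/mol above the complex of both partners, in electronic energy. Beside it stands a barrier of 18.1 kcal/mol above the complex of the two partners, in free energy. The potential imitates ωB97M-V with def2-TZVPD.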